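`C[C:9](C)=[N+:1]=[N-:6].COC[CH:8]=[C:3](C)C>>COC[C@H:8]1[N:6]=[N:1][C:9](C)(C)[C:3]1(C)C`

`C[C:9](C)=[N+:1]=[N-:6].C[C:3](C)=[CH:8]C1CC1>>C[C:9]1(C)[N:1]=[N:6][C@@H:8](C2CC2)[C:3]1(C)C`

Each of the two reactions drawn here, read from left to right, is a 1,3-dipolar cycloaddition of a diazo compound to an alkene.

The methoxymethyl member and the cyclopropyl member share one partner, the diazo compound: C9 carries two methyl groups and is joined by a double bond to N1, the central nitrogen, which bears the positive formal charge, while N6, the terminal nitrogen, bears the negative one. The other partner in each is an alkene with its double bond between C3 and C8; C3 carries two methyl groups, and C8 carries one hydrogen and one further group. Two bonds form in both reactions, C9-C3 and N6-C8, and no bond breaks as drawn. C9-N1 drops to a single bond, and C3-C8 drops to a single bond. The one group that is changed is the further group on C8, and C8 is itself an atom of the new bond N6-C8. In the methoxymethyl member that group is a methylene joined to C8 and to an oxygen, and the oxygen carries a methyl group; in the cyclopropyl member it is a three-membered carbon ring joined to C8 through one ring carbon. Each product is a ring of five atoms, in the sequence C3, C9, N1, N6, C8, with a double bond between N1 and N6. C3 and C9 each carry two methyl groups there, and C8, a stereocentre as drawn, carries its hydrogen and the group of its member.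

The two barriers have the same kind of zero: the separated molecules; each structure is the one optimised in the gas phase, with the solvent model added by a single-point calculation; no lower barrier is named where the two lie within 1.0 kcal/mol; all barriers here are electronic energies from one level, B3LYP-D3(BJ)/def2-SVP.

In the gas phase the barrier is 10.7 kcal/mol for the methoxymethyl member and 14.7 kcal/mol for the cyclopropyl member: the two lie 4.0 kcal/mol apart, and the methoxymethyl member has the lower barrier.

In a conductor-like polarizable continuum model of acetonitrile, the methoxymethyl member has a barrier of 13.2 kcal/mol and the cyclopropyl member one of 15.7 kcal/mol; the methoxymethyl member's is the lower by 2.5 kcal/mol.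

Between the gas phase and the conductor-like model of acetonitrile the two barriers move by +2.5 kcal/mol (the methoxymethyl member) and +1.0 kcal/mol (the cyclopropyl member); with its sign, as the cyclopropyl member's barrier less the methoxymethyl member's, the gap reads +4.0 kcal/mol and then +2.5 kcal/mol: a move of 1.5 kcal/mol.

Over 142 counted pairs, made of 162 reactions of this class, the median size of a barrier's move is 0.8 kcal/mol, that of a gap's move 0.5 kcal/mol; 1.1 kcal/mol or less is the move of eight gaps in ten; of the 118 pairs with a called gap in the gas phase the order is the same in the conductor-like model of acetonitrile for 112, the other way round for none and too close to call for 6; the class's count takes in this pair too.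

As for a further pair of this class, the gap in the gas phase stands for the gap in the conductor-like model of acetonitrile, give or take 1.1 kcal/mol in eight cases of ten; a single barrier moves further, though by less than twice as much: 0.8 kcal/mol in the median against 0.5 kcal/mol; the 1.1 kcal/mol comes from the spread of the gaps' moves and says nothing of the error of the continuum model.

This pair's own move of the gap, 1.5 kcal/mol, lies beyond the 1.1 kcal/mol that covers eight cases of ten; and the order stands: the lower barrier is the methoxymethyl member's in the gas phase and in the conductor-like model of acetonitrile.

How often such an estimate holds was counted on some computed cases of the class; for further cases it may hold less often.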